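What has to be broken and what has to be made in `C[C:8]1(C)[C:7](c2ccc(Cl)cc2)=[CH:6][CH2:2][S:3]1(=O)=O>>C[C:8](C)=[C:7](c1ccc(Cl)cc1)[CH:6]=[CH2:2].O=[S:3]=O`? Start at S3. Two bonds break, C8-S3 and C2-S3, and S3 leaves with both of its oxygens. Does any bond form between atoms that were apart? None does. The ring as drawn has five members: S3, C2, C6, C7 and C8. Inside that ring the reactant has its double bond between C7 and C6. What happens to it? On the right of the arrow, C8-C7 rises to a double bond, C6-C2 rises to a double bond, and C7-C6 drops to a single bond. C8 carries two methyl groups and C7 carries the chlorophenyl group, and you find them on the same carbons in the diene `C=CC(=C(C)C)c1ccc(Cl)cc1`.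

The step drawn here, read from left to right, is a cheletropic loss of sulfur dioxide from a 3-sulfolene to a diene.

You have the structures. Where do the energies come from? The saddle point and the minima on both sides were optimised at B3LYP-D3(BJ)/def2-SVP, and this is the geometry's own level. Every other level you meet here is a single point on those geometries. Here the level is B3LYP-D3(BJ)/def2-SVP in the gas phase, energies are told in electronic energy and a barrier is measured from the reactant at its lowest located minimum, save where something else is named. Two questions stay open for you. How high does the barrier stand at each level? And how far does each number lie from the one at the geometry's own level?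

Begin at home. For the loss of both carbon-sulfur bonds, the calculation finds a barrier of 21.8 kcal/mol at B3LYP-D3(BJ)/def2-SVP in the gas phase, in electronic energy, above the reactant at its lowest located minimum. Now take the level whose name starts the same way: on those geometries it gives a barrier of 24.4 kcal/mol at B3LYP/6-31G(d)//B3LYP-D3(BJ)/def2-SVP in the gas phase, in electronic energy, above the reactant at its lowest located minimum. What about the third level? You get a barrier of 29.9 kcal/mol at M06-2X/6-311+G(d,p)//B3LYP-D3(BJ)/def2-SVP in the gas phase, in electronic energy, above the reactant at its lowest located minimum. And the fourth? Here you are looking at a barrier of 35.4 kcal/mol at ωB97M-V/def2-TZVP//B3LYP-D3(BJ)/def2-SVP in the gas phase, in electronic energy, above the reactant at its lowest located minimum.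

Now leave the saddle point and look at the two ends of the step, with the diene and sulfur dioxide apart from each other. In the same order of levels, the step carries a 12.0 kcal/mol reaction energy at B3LYP-D3(BJ)/def2-SVP in the gas phase, in electronic energy, between the separate, relaxed molecules of the two sides. Next stands a 5.2 kcal/mol reaction energy at B3LYP/6-31G(d)//B3LYP-D3(BJ)/def2-SVP in the gas phase, in electronic energy, between the separate, relaxed molecules of the two sides. The third entry is a 16.5 kcal/mol reaction energy at M06-2X/6-311+G(d,p)//B3LYP-D3(BJ)/def2-SVP in the gas phase, in electronic energy, between the separate, relaxed molecules of the two sides. The fourth entry is an 18.8 kcal/mol reaction energy at ωB97M-V/def2-TZVP//B3LYP-D3(BJ)/def2-SVP in the gas phase, in electronic energy, between the separate, relaxed molecules of the two sides.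

Back to the barrier and to your second question. How far does each other level lie from the geometry's own level? Keep the same order of levels as you read the three shifts. From B3LYP-D3(BJ)/def2-SVP to B3LYP/6-31G(d)//B3LYP-D3(BJ)/def2-SVP the barrier, counted from the reactant at its lowest located minimum, rises by 2.6 kcal/mol; both barriers are in electronic energy in the gas phase. For the third level, from B3LYP-D3(BJ)/def2-SVP to M06-2X/6-311+G(d,p)//B3LYP-D3(BJ)/def2-SVP the barrier, counted from the reactant at its lowest located minimum, rises by 8.1 kcal/mol; both barriers are in electronic energy in the gas phase. And for the fourth, from B3LYP-D3(BJ)/def2-SVP to ωB97M-V/def2-TZVP//B3LYP-D3(BJ)/def2-SVP the barrier, counted from the reactant at its lowest located minimum, rises by 13.6 kcal/mol; both barriers are in electronic energy in the gas phase.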